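Read the drawing first: `C/[CH:9]=[CH:3]\[CH:4]=[CH2:2].c1coc([CH:7]=[O:8])n1>>C[C@H:9]1[CH:3]=[CH:4][CH2:2][C@@H:7](c2ncco2)[O:8]1`. C9 carries the methyl group at one end of the diene chain, and C2 at the other end is a bare methylene. C7 is the aldehyde carbon, double bonded to O8 and joined to the oxazole ring. C2-C7 forms and C9-O8 forms, so a six-membered ring closes through O8. C3-C9 drops to a single bond, C2-C4 drops to a single bond, and C7-O8 drops to a single bond. C4-C3 rises to a double bond. As drawn, from left to right, this step is a hetero-Diels-Alder reaction of a diene with a heterodienophile. The path runs through an exo transition state with a ring of six reacting atoms.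

From the structures one would expect a carbonyl to be a poor partner for a diene. The forecaster reasoned that the oxazole ring on C7 would make this aldehyde a reasonable one. The forecaster argued that the methyl group on C9 would cost energy in the reactive shape of the diene. That cost should put the barrier above that of a simple diene with an activated aldehyde. The forecaster expected the step to release energy. It reasoned that the strong carbonyl pi bond would trim that release. It argued that the lost conjugation of the diene and of the carbonyl with the oxazole ring would trim it further.

For the numbers that follow, energies are given in electronic energy at ωB97M-V/def2-TZVP//B3LYP-D3(BJ)/def2-SVP in the gas phase and a barrier is counted from the separated molecules, unless something else is named. The calculation finds a barrier that comes to 26.6 kcal/mol in electronic energy above the separated molecules at ωB97M-V/def2-TZVP//B3LYP-D3(BJ)/def2-SVP in the gas phase. On the height of that climb, the blind forecast of 27.0 kcal/mol for the barrier in electronic energy above the separated molecules at ωB97M-V/def2-TZVP//B3LYP-D3(BJ)/def2-SVP in the gas phase proved 0.4 kcal/mol too high, which counts as a hit.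

Two molecules can also meet in a complex on the way in, and that gives a second place to count from. Measured from there, the same saddle point has a barrier that comes to 25.9 kcal/mol in electronic energy above the complex of the two partners at ωB97M-V/def2-TZVP//B3LYP-D3(BJ)/def2-SVP in the gas phase.

The two zeros can also be compared at the level used for the geometries. Counted from the complex of the two partners the barrier in electronic energy at B3LYP-D3(BJ)/def2-SVP in the gas phase is 1.7 kcal/mol higher than counted from the separated molecules. One caution: in a basis of this size each partner borrows the other's basis functions once the two are close, which lowers the complex and the transition state by a few kcal/mol against the separated molecules (basis-set superposition).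

The next thing to vary is the method, with the geometries left alone. On the geometries optimised at B3LYP-D3(BJ)/def2-SVP, the saddle point's and those of the minima on both sides, the barrier in electronic energy above the separated molecules in the gas phase comes to 21.0 kcal/mol at B3LYP-D3(BJ)/def2-SVP, 25.0 kcal/mol at B3LYP-D3(BJ)/def2-TZVP, 22.5 kcal/mol at PBE0-D3(BJ)/def2-TZVP, 28.5 kcal/mol at ωB97X-D/def2-TZVP and 26.6 kcal/mol at ωB97M-V/def2-TZVP. Each method can also be set against the geometry's own level. With B3LYP-D3(BJ)/def2-SVP as the reference, B3LYP-D3(BJ)/def2-TZVP//B3LYP-D3(BJ)/def2-SVP gives a barrier, counted from the separated molecules, that is 4.0 kcal/mol higher, in electronic energy in the gas phase. Next, with B3LYP-D3(BJ)/def2-SVP as the reference, PBE0-D3(BJ)/def2-TZVP//B3LYP-D3(BJ)/def2-SVP gives a barrier, counted from the separated molecules, that is 1.5 kcal/mol higher, in electronic energy in the gas phase. Then, with B3LYP-D3(BJ)/def2-SVP as the reference, ωB97X-D/def2-TZVP//B3LYP-D3(BJ)/def2-SVP gives a barrier, counted from the separated molecules, that is 7.5 kcal/mol higher, in electronic energy in the gas phase.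

Now to where the step leads. The path ends with a reaction energy of -30.0 kcal/mol in electronic energy between the minima at the two ends of the path at ωB97M-V/def2-TZVP//B3LYP-D3(BJ)/def2-SVP in the gas phase. The two sides show a reaction energy of -30.8 kcal/mol in electronic energy between the separate, relaxed molecules of the two sides at ωB97M-V/def2-TZVP//B3LYP-D3(BJ)/def2-SVP in the gas phase. The path also has a reaction energy of -24.8 kcal/mol in electronic energy between the minima at the two ends of the path at B3LYP-D3(BJ)/def2-SVP in the gas phase. The blind forecast of -19.0 kcal/mol for the reaction energy in electronic energy between the separate, relaxed molecules of the two sides at ωB97M-V/def2-TZVP//B3LYP-D3(BJ)/def2-SVP in the gas phase proved 11.8 kcal/mol too high.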